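`C[N:5]1[C:6](=[O:4])[C:9](=O)[C:8](Cl)=[C:1]1c1cccnc1>>C/[N:5]=[C:1](\c1cccnc1)[C:8](Cl)=[C:9]=O.[C-:6]#[O+:4]`

`C[N:5]1[C:6](=[O:4])[C:9](=O)[C:8](Cl)=[C:1]1c1c(F)c(F)c(F)c(F)c1F>>C/[N:5]=[C:1](\c1c(F)c(F)c(F)c(F)c1F)[C:8](Cl)=[C:9]=O.[C-:6]#[O+:4]`

Taken from left to right as drawn, each of the two reactions is a loss of carbon monoxide from a pyrrole-2,3-dione to an imidoylketene.

Both reactions start from one molecule with a five-membered ring, and both end in two molecules. On each left-hand side the ring atoms are N5, C6, C9, C8 and C1: N5 carries a methyl group, C6 and C9 are carbonyl carbons, with O4 on C6, and C8 carries chlorine. On each right-hand side stand an open-chain imidoylketene, with the chain N5, C1, C8, C9, and carbon monoxide, made up of C6 and O4. Two bonds of the ring are gone: N5-C6 breaks and C6-C9 breaks. The right-hand side has no bond between atoms that are unbonded on the left-hand side; its new bonds are multiple bonds between atoms joined on both sides. N5-C1 rises to a double bond, C9-C8 rises to a double bond, and C6-O4, double on the left-hand side, is triple on the right-hand side. C8-C1 drops to a single bond. The one group that is changed is a 3-pyridyl group in the 3-pyridyl member and a pentafluorophenyl group in the pentafluorophenyl member. On both sides of each reaction it is bonded through a ring carbon to C1, an atom whose bonds to N5 and C8 change, and C1 is bonded to N5, one end of the broken N5-C6.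

A difference of 1.0 kcal/mol or less is too close to call; above that, the lower reaction energy is the more negative or less positive one; the structures of reactants and products were optimised once, at B3LYP-D3(BJ)/def2-SVP, and both levels use them; both reaction energies are defined alike: the difference between the separate, relaxed molecules of the two sides, with the left-hand side subtracted; only the level changes; the reaction energies stay electronic and in the gas phase. At B3LYP-D3(BJ)/def2-SVP the reaction energy of the 3-pyridyl member is 46.4 kcal/mol and that of the pentafluorophenyl member 43.8 kcal/mol: a difference of 2.6 kcal/mol, and the pentafluorophenyl member lies lower. The 3-pyridyl member's reaction energy at B3LYP-D3(BJ)/def2-TZVP amounts to 37.9 kcal/mol, the pentafluorophenyl member's to 35.1 kcal/mol; the two differ by 2.8 kcal/mol, with the pentafluorophenyl member the lower. The pentafluorophenyl member's reaction energy less the 3-pyridyl member's equals the energy of an exchange on paper, in which the pentafluorophenyl member's reaction runs forwards and the 3-pyridyl member's backwards. The 3-pyridyl member's reaction energy shifts by -8.5 kcal/mol between B3LYP-D3(BJ)/def2-SVP and B3LYP-D3(BJ)/def2-TZVP; the pentafluorophenyl member's shifts by -8.7 kcal/mol; the difference reads -2.6 kcal/mol at B3LYP-D3(BJ)/def2-SVP and -2.8 kcal/mol at B3LYP-D3(BJ)/def2-TZVP and so changes by 0.2 kcal/mol. For 252 counted pairs from 158 reactions of the class, by size, reaction energies shift by 9.0 kcal/mol in the median and differences change by 0.3 kcal/mol; eight in ten differences change by no more than 0.6 kcal/mol; 196 pairs can be ranked at B3LYP-D3(BJ)/def2-SVP, and at B3LYP-D3(BJ)/def2-TZVP the ranking is unchanged in 187, reversed in none and lost, as too close, in 9; this pair was itself counted for the class. If a further pair from the class is to be judged, the difference at B3LYP-D3(BJ)/def2-SVP is kept as the estimate at B3LYP-D3(BJ)/def2-TZVP, with 0.6 kcal/mol either way covering eight cases out of ten; in 187 of the 196 ranked pairs the lower member stays the same; single reaction energies are shifted at least twice as much, 9.0 kcal/mol against 0.3 kcal/mol in the median; the accuracy of either level is not what these counts test. Carried over unchanged, this pair's difference would be off by 0.2 kcal/mol, within the 0.6 kcal/mol allowed; at B3LYP-D3(BJ)/def2-SVP as at B3LYP-D3(BJ)/def2-TZVP, the lower reaction energy belongs to the pentafluorophenyl member.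

How often such an estimate holds was counted on some computed cases of the class; for further cases it may hold less often.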